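On seeing the two reactants, `C=CN(O)CC` and `C=N`, the forecaster pictured a single group transfer in which a hydrogen and an alkyl carbon would both be handed to the imine. The forecaster reasoned that the hydrogen would be the easy part, since a hydrogen should bridge two heteroatoms comfortably. It reasoned that the carbon would be the costly part, because a saturated carbon should be a poor bridging atom with two partial bonds. The forecaster thought the vinyl group would help somewhat, and it thought the methyl group would give a slight stabilisation to the migrating carbon. A high barrier was expected all the same, because the carbon transfer should carry the cost. The forecaster judged the driving force to be small, so the transition state should be central. The new carbon-carbon contact was expected to be long, and the hydrogen was expected to sit about equally between its two heteroatoms.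

The drawn structures fix the bookkeeping, and the labelled reaction is `[NH:4]=[CH2:5].C=C[N:2]([OH:1])[CH2:7]C>>C=C[N:2]=[O:1].C[CH2:7][CH2:5][NH2:4]`. H1 sits on O1 in the reactant and on N4 in the product: H1-O1 breaks and N4-H1 forms. C7 is the methylene carbon of the ethyl group on N2; C7-N2 breaks and C5-C7 forms. The products are `C=C[N:2]=[O:1]` and `C[CH2:7][CH2:5][NH2:4]`. The reacting atoms O1, H1, N4, C5, C7 and N2 form a ring of six at the saddle point.

The geometry comes next. The calculation places the four changing contacts at 2.53 Å for C5-C7 and 1.09 Å for N4-H1 and 2.26 Å for C7-N2 and 1.48 Å for H1-O1 at the transition state. For what follows, by bond order is meant the Wiberg bond order in the IAO basis, by charge the IAO charge, at B3LYP-D3(BJ)/def2-SVP on the data set's geometries. On the two forming bonds, the bond order of C5-C7 at the transition state, 0.27, is smaller than that of N4-H1, 0.67. On the two breaking bonds, the bond order of H1-O1 at the transition state, 0.22, is smaller than that of C7-N2, 0.40. The two bonds that stay in place are also altered: the calculation gives a bond order of 1.35 for N2-O1 at the transition state and a bond order of 1.53 for C5-N4. Expressed as shares of the change between the reactant and product pictures, C5-C7 has made 27% of its change in bond order, and C7-N2 has made 59% of its change in bond order. For the hydrogen, N4-H1 has made 72% of its change in bond order, and H1-O1 has made 74% of its change in bond order. Over the set, on average the four forming and breaking bonds stand at 58% of their change in bond order. The migrating carbon carries a charge of -0.28 e on C7, and the hydrogen carries a charge of 0.28 e on H1.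

The question of height remains. In what follows, energies are given in electronic energy at B3LYP-D3/TZVP in the gas phase, unless something else is named, and a barrier is counted from the separate reactants, each as the data set optimised it on its own. The RGD1 data set gives the energies, at B3LYP-D3/TZVP; ours, on the set's geometries, are the bond orders and charges, at B3LYP-D3(BJ)/def2-SVP; the set assigned the saddle point to this reaction with a trained classifier, and it reports no path followed from it at a DFT level. The calculation gives a barrier of 62.6 kcal/mol in electronic energy at B3LYP-D3/TZVP in the gas phase (above the separate reactants, each as the data set optimised it on its own). The two sides are separated by a reaction energy of 0.0 kcal/mol in electronic energy at B3LYP-D3/TZVP in the gas phase (between the molecules of the two sides, each as the data set optimised it on its own). For the back reaction the calculation gives a reverse barrier in electronic energy at B3LYP-D3/TZVP in the gas phase (above the separate products, each as the data set optimised it on its own) that comes to 62.5 kcal/mol.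

The verdicts can now be taken item by item. On the barrier: the blind forecast of 45.0 kcal/mol for the barrier in electronic energy at B3LYP-D3/TZVP in the gas phase (above the separate reactants, each as the data set optimised it on its own) was 17.6 kcal/mol too low. On the position of the saddle point: the blind forecast that the transition state would be central holds: the transition state is central. On the carbon-carbon contact: the blind forecast of 2.15 Å for C5-C7 at the transition state was 0.38 Å too short. On the hydrogen: the forecast of 1.30 Å for N4-H1 was 0.21 Å too long.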